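Start with what the forecaster could see, and what it could not. It had the two drawn molecules, the list of bonds that change, and the question asked. It had no energy, no distance and no bond order from any calculation. You are in the same position for a moment, so look at the drawing with me: `C[S:8]C.C[C@:2]1(C(F)(F)F)[O:6][O:5]1>>C[S:8](C)=[O:6].C[C:2](C(F)(F)F)=[O:5]`.

Who are the players? Partner A is `C[S:8]C`, which bears S8, and partner B is `C[C:2]1(C(F)(F)F)[O:6][O:5]1`, which bears C2, O5 and O6. In partner B the atoms C2, O5 and O6 make a three-membered ring, and C2 also carries a methyl group and a trifluoromethyl group. In partner A the sulfur S8 sits between two methyl groups. What must happen can be read off the two sides. S8-O6 forms. O6-O5 breaks, and O6-C2 breaks, so the ring is gone and O6 leaves with the sulfur. O5 stays on C2 as the oxygen of a ketone.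

Now the reasoning from the structures alone. The forecaster pictured the lone pair of S8 attacking O6 along the axis of the peroxide bond. It reasoned that the trifluoromethyl group would make O6 a readier target and would weaken the oxygen-oxygen bond further. It thought that the sulfide would be a strong and polarizable nucleophile. The forecaster expected a great release of energy, since a ring peroxide would be traded for a ketone and a sulfur-oxygen bond. A good nucleophile meeting a good electrophile in such a reaction should, it argued, give an early transition state and a very easy step. The forecaster expected the peroxide bond to be somewhat stretched at the saddle point. The carbon-oxygen bond should, in the forecaster's view, stay close to its starting length, since it thought that this cleavage would trail the rupture of the peroxide.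

What does the saddle point look like? Take the distances one bond at a time. The calculation gives O6-O5 at 1.50 Å at the reactant end of the path and O6-C2 at 1.38 Å. At the saddle point it gives lengths of 2.34 Å for S8-O6 and 1.75 Å for O6-O5 and 1.39 Å for O6-C2 at the transition state. For the new bond you also want the end value, and the calculation gives S8-O6 at 1.52 Å at the product end of the path.

How far has each bond changed? A word on terms before that: by bond order is meant the Wiberg bond order in the IAO basis, by charge the IAO charge, at B3LYP-D3(BJ)/def2-SVP. By that count, S8-O6 has covered 24% of the way to its product bond order at the transition state, and O6-O5 has covered 33% of the way to its product bond order. For the third bond, O6-C2 has covered 1% of the way to its product bond order. On the two bonds that break, the bond order of O6-O5 at the transition state, 0.64, is smaller than that of O6-C2, 0.93. Over the set, the three forming and breaking bonds have made 20% of their change in bond order on average at the transition state.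

Does charge move between the partners? On sulfur the calculation gives 0.09 e on S8 at the reactant end of the path and then 0.33 e on S8 at the transition state. The frontier orbitals speak to the direction: the gap from the HOMO of partner A to the LUMO of partner B at B3LYP-D3(BJ)/def2-SVP, 4.5 eV, is smaller than the gap from the HOMO of partner B to the LUMO of partner A at B3LYP-D3(BJ)/def2-SVP, 9.5 eV.

Now the energies, and you need the convention for them: unless something else is named, an energy here is an electronic energy at ωB97M-V/def2-TZVP on geometries from B3LYP-D3(BJ)/def2-SVP in the gas phase, and a barrier is counted from the separated molecules. How high is the climb? The calculation gives a barrier of 4.5 kcal/mol in electronic energy above the separated molecules at ωB97M-V/def2-TZVP//B3LYP-D3(BJ)/def2-SVP in the gas phase. For the whole step it gives a reaction energy of -50.5 kcal/mol in electronic energy between the separate, relaxed molecules of the two sides at ωB97M-V/def2-TZVP//B3LYP-D3(BJ)/def2-SVP in the gas phase.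

That leaves the guesses, one by one. On the barrier: the blind forecast of 3.5 kcal/mol for the barrier in electronic energy above the separated molecules at ωB97M-V/def2-TZVP//B3LYP-D3(BJ)/def2-SVP in the gas phase came out 1.0 kcal/mol too low, which counts as a hit. On the place of the saddle point along the path: the blind forecast that the transition state would be early holds: the saddle point is early. On the peroxide bond: the blind forecast of 1.80 Å for O6-O5 at the transition state came out 0.05 Å too long, which counts as a hit. On the carbon-oxygen bond of the ring: the forecast of 1.46 Å for O6-C2 came out 0.07 Å too long, which counts as a hit.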